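`C[C:3](=[CH2:4])[CH2:7][S:6][C:2]#[N:9]`

Where along its path does the saddle point of this step lie, and how does that stand among steps of its kind?

Begin with the ring of six reacting atoms at the saddle point, N9, C2, S6, C7, C3 and C4, in the step `C[C:3](=[CH2:4])[CH2:7][S:6][C:2]#[N:9]>>C[C:3]([CH2:4][N:9]=[C:2]=[S:6])=[CH2:7]`. As drawn, from left to right, this step is a [3,3]-sigmatropic rearrangement of an allylic cyanate or thiocyanate to an isocyanate or isothiocyanate.

Start with the reactant, `C[C:3](=[CH2:4])[CH2:7][S:6][C:2]#[N:9]`, an allylic thiocyanate. Its allyl unit runs from C4 through C3 to C7. C4 is a methylene end, joined to C3 by a double bond. C7 is the other methylene end, joined by single bonds to C3 and to S6. S6 links C7 to C2, and C2 is the carbon of the cyano group, held to N9 by a triple bond.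

The product, `C[C:3]([CH2:4][N:9]=[C:2]=[S:6])=[CH2:7]`, is an allylic isothiocyanate. The same three carbons are there, but the carbon-carbon double bond now lies between C3 and C7, and C4 is the carbon that holds the nitrogen. N9 stands between C4 and C2, and C2 stands between N9 and S6, with a double bond on each side of C2. The sulfur is now the end of the chain.

Now the bonds, read off the two drawings. N9-C4 forms: the nitrogen of the cyano group joins the methylene end C4. S6-C7 breaks: the sulfur leaves the other methylene end. Four further bonds change order. C2-S6 rises to a double bond. C7-C3 rises to a double bond. N9-C2 drops to a double bond, from the triple bond of the cyano group. C3-C4 drops to a single bond.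

What sits at the reacting atoms? C4 and C7 each carry two hydrogens. C2, S6 and N9 carry no hydrogen and no further group. C3, the middle atom of the allyl unit, bears the methyl group, the one substituent on the carbon frame. The methyl group on C3 stands next to both methylene ends, C4 and C7.

A bond's progress is the share made of its change in Wiberg bond order from end to end of the path; the energies, electronic, in the gas phase, at B3LYP-D3(BJ)/def2-SVP, count from the minimum at the reactant end of the path. The step has a barrier of 19.3 kcal/mol and a reaction energy of -11.6 kcal/mol. The saddle point has N9-C4 at 2.14 Å (bond order 0.31) and S6-C7 at 2.59 Å (bond order 0.33). At the saddle point the two forming and breaking bonds have come 48% of their way on the mean; its class, 162 steps computed alike, has a median of 38%, with eight of ten from 34% to 41%: this step lies over the upper end of that span. Of these steps the half with a reaction energy of -29.8 kcal/mol or under has its saddle points at a median of 36%, the other half at 40%: in this class the bonds have come less far at the saddle points of the more downhill steps; this step is of the less downhill half. Three classes, computed alike and ordered by their median reaction energies, each with that median and, behind it, the median of how far the bonds have come at its saddle points: a 1,3-dipolar cycloaddition of a nitrile sulfide to an alkene, 410 steps: -33.6 kcal/mol, 27%; this step's class, 162 steps: -29.8 kcal/mol, 38%; a Nazarov cyclisation, 34 steps: -2.8 kcal/mol, 45%. Within 4 points of the median of this step's class: there lie eight of ten or more of its steps, and so much a next step of the class has to allow for; less far the more downhill that next step is. With the geometries unchanged, a better level, ωB97M-V/def2-TZVP, gives this step a barrier of 27.4 kcal/mol. For steps of this kind ωB97M-V/def2-TZVP puts the reaction energy about 6 kcal/mol higher than B3LYP-D3(BJ)/def2-SVP does, which would make it about -6 kcal/mol for this step. At ωB97M-V/def2-TZVP the median reaction energy for this step's class would be about -24 kcal/mol in place of -29.8 kcal/mol. At ωB97M-V/def2-TZVP the median reaction energy for the 1,3-dipolar cycloaddition of a nitrile sulfide to an alkene would be about -44 kcal/mol in place of -33.6 kcal/mol.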